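Start with what sits around the carbonyl group. In `[O:1]=[C:8]1[C@H:7]2CC[C@@H:4]1[C:3](F)=[C:5]2Cl` the carbonyl carbon C8 is a one-atom bridge between C4 and C7, the two ring-junction carbons, and each of those carries one hydrogen. A saturated two-carbon chain links C4 and C7 on one side. On the other side lies the double bond between C3 and C5. C3 bears the fluorine and is bonded to C4, while C5 bears the chlorine and is bonded to C7. Each halogen-bearing carbon is therefore a direct neighbour of a carbon attached to the carbonyl bridge.

The reaction as drawn is `F[C:3]1=[C:5](Cl)[C@@H:7]2CC[C@H:4]1[C:8]2=[O:1]>>[O+:1]#[C-:8].F[C:3]1=[CH:4]CC[CH:7]=[C:5]1Cl`. The step drawn here, read from left to right, is a cheletropic loss of carbon monoxide from a cyclic ketone to a diene. Reading the two sides against each other, C4-C8 breaks and C7-C8 breaks. C4-C3 rises to a double bond, C5-C7 rises to a double bond, C8-O1 rises to a triple bond, and C3-C5 drops to a single bond. The six-membered ring remains, with both halogens still on it, and the bridge leaves as carbon monoxide.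

How high is the barrier to this step, and how far does the number differ from level to level? What does each level give for the two sides of the reaction? The saddle point and the minima on both sides were optimised at B3LYP-D3(BJ)/def2-SVP, and every other level is a single point on those structures. Barriers are counted from the reactant at its lowest located minimum; unless something else is named they are given in electronic energy, in the gas phase, at B3LYP-D3(BJ)/def2-SVP. For the step as drawn, the calculation gives a 33.2 kcal/mol barrier in electronic energy above the reactant at its lowest located minimum at B3LYP-D3(BJ)/def2-SVP in the gas phase.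

Now the other levels. Changing the basis set alone brings a 30.0 kcal/mol barrier in electronic energy above the reactant at its lowest located minimum at B3LYP-D3(BJ)/def2-TZVP//B3LYP-D3(BJ)/def2-SVP in the gas phase. The next level yields a 33.7 kcal/mol barrier in electronic energy above the reactant at its lowest located minimum at M06-2X/def2-TZVP//B3LYP-D3(BJ)/def2-SVP in the gas phase. After it stands a 37.4 kcal/mol barrier in electronic energy above the reactant at its lowest located minimum at PBE0-D3(BJ)/def2-TZVP//B3LYP-D3(BJ)/def2-SVP in the gas phase. Two levels remain, each with its own basis set. One of them gives a 38.5 kcal/mol barrier in electronic energy above the reactant at its lowest located minimum at ωB97X-D/6-311+G(d,p)//B3LYP-D3(BJ)/def2-SVP in the gas phase, and the series closes with a 38.3 kcal/mol barrier in electronic energy above the reactant at its lowest located minimum at ωB97X-D/def2-TZVP//B3LYP-D3(BJ)/def2-SVP in the gas phase.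

Now the two sides of the reaction, taken as separate molecules. The step has a reaction energy of 8.1 kcal/mol in electronic energy between the separate, relaxed molecules of the two sides at B3LYP-D3(BJ)/def2-SVP in the gas phase. In the same order of levels, next comes a reaction energy of 2.3 kcal/mol in electronic energy between the separate, relaxed molecules of the two sides at B3LYP-D3(BJ)/def2-TZVP//B3LYP-D3(BJ)/def2-SVP in the gas phase. Then there is a reaction energy of 2.3 kcal/mol in electronic energy between the separate, relaxed molecules of the two sides at M06-2X/def2-TZVP//B3LYP-D3(BJ)/def2-SVP in the gas phase. The level after that brings a reaction energy of 14.5 kcal/mol in electronic energy between the separate, relaxed molecules of the two sides at PBE0-D3(BJ)/def2-TZVP//B3LYP-D3(BJ)/def2-SVP in the gas phase. The remaining pair gives a reaction energy of 8.2 kcal/mol in electronic energy between the separate, relaxed molecules of the two sides at ωB97X-D/6-311+G(d,p)//B3LYP-D3(BJ)/def2-SVP in the gas phase and a reaction energy of 7.1 kcal/mol in electronic energy between the separate, relaxed molecules of the two sides at ωB97X-D/def2-TZVP//B3LYP-D3(BJ)/def2-SVP in the gas phase.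

How far does each barrier lie from the figure at the level of the geometry? Take the levels in the same order once more. For the basis set change, set against B3LYP-D3(BJ)/def2-SVP, B3LYP-D3(BJ)/def2-TZVP//B3LYP-D3(BJ)/def2-SVP lowers the barrier, counted from the reactant at its lowest located minimum, by 3.2 kcal/mol, both in electronic energy in the gas phase. At the next level, set against B3LYP-D3(BJ)/def2-SVP, M06-2X/def2-TZVP//B3LYP-D3(BJ)/def2-SVP moves the barrier, counted from the reactant at its lowest located minimum, by 0.5 kcal/mol, which counts as about the same, both in electronic energy in the gas phase. The level after that gives this: set against B3LYP-D3(BJ)/def2-SVP, PBE0-D3(BJ)/def2-TZVP//B3LYP-D3(BJ)/def2-SVP raises the barrier, counted from the reactant at its lowest located minimum, by 4.2 kcal/mol, both in electronic energy in the gas phase. Turning to the remaining pair, set against B3LYP-D3(BJ)/def2-SVP, ωB97X-D/6-311+G(d,p)//B3LYP-D3(BJ)/def2-SVP raises the barrier, counted from the reactant at its lowest located minimum, by 5.3 kcal/mol, both in electronic energy in the gas phase. For the final level, set against B3LYP-D3(BJ)/def2-SVP, ωB97X-D/def2-TZVP//B3LYP-D3(BJ)/def2-SVP raises the barrier, counted from the reactant at its lowest located minimum, by 5.1 kcal/mol, both in electronic energy in the gas phase.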